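Which bonds change in the step `CC(C)[C:4]1=[C:7](C)[CH2:1][N:9]=[N:6][CH2:2]1>>CC(C)[C:4]([C:7](C)=[CH2:1])=[CH2:2].[N:6]#[N:9]`, and what barrier does the calculation give for it?

C2-N6 breaks and C1-N9 breaks. What is made lies between atoms that are already joined: C2-C4 rises to a double bond, C7-C1 rises to a double bond, and N9-N6 rises to a triple bond. C4-C7 drops to a single bond.

The structures show where these bonds sit. The reactant is a ring of six atoms. Going round it from C4, one meets C7, C1, N9, N6 and C2, and C2 is bonded back to C4. C4 carries the isopropyl group and C7 carries the methyl group, and these two carbons share the one carbon-carbon double bond of the ring. C1 and C2 are methylene carbons, each joined to one ring nitrogen: C1 to N9 and C2 to N6. N9 and N6 share the nitrogen-nitrogen double bond. No atom bears a formal charge in the reactant or in either product.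

Each of the six bonds of the ring changes in the same step: two break, three gain order and one loses order. With both carbon-nitrogen bonds gone, the ring is open and the two nitrogens leave as `N#N`. The four carbons C2, C4, C7 and C1 stay bonded in that sequence and make up the diene `[CH2:1]=[C:7](C)[C:4](=[CH2:2])C(C)C`. C1 and C2 are its terminal methylene carbons. C4 and C7 keep the same three neighbours throughout, and the bonds to the isopropyl and methyl groups stay as they are. The carbon skeleton has one double bond in the reactant and two in the diene. One molecule goes in and two come out.

What remains is the height of the barrier for this change.

Energies are electronic, at B3LYP-D3(BJ)/def2-SVP; the barrier is counted from the minimum at the reactant end of the path; each number in a solvent rests on single points at the gas-phase geometries and is set against the gas phase; 0.5 kcal/mol or less counts as about the same. For this step the calculation finds a barrier of 12.1 kcal/mol in the gas phase. With the conductor-like model, acetonitrile raises the barrier by 2.2 kcal/mol; toluene raises it by 1.2 kcal/mol. With SMD, acetonitrile raises the barrier by 3.0 kcal/mol; toluene raises it by 1.7 kcal/mol. For acetonitrile SMD leaves the barrier 0.8 kcal/mol above the conductor-like model's, the larger of the two gaps between the models. Charges are IAO charges. The labelled atoms are the methylene carbons C1 and C2, the doubly bonded ring carbons C4 and C7 and the ring nitrogens N6 and N9, and at them C2-N6 and C1-N9 break while C2-C4, C7-C1, N9-N6 and C4-C7 change their bond order. At the transition state the labelled atoms bear about as much charge, signs aside, as at the reactant end of the path: within 0.10 e. In every 100 of the 8,461 steps computed alike whose labelled atoms bear about as much charge, signs aside, at the transition state, within 0.10 e, acetonitrile in the conductor-like model lowers the barrier in 54, raises it in 13 and leaves it about the same in 33: this step belongs to the 13 with the higher barrier; in SMD acetonitrile raises this step's barrier.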